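What has to be known before anything is claimed about this molecule? Start with the drawing, `C[C:7](=[O:8])[C@@H:6](CC#N)[Si:1](C)(C)C`. C6 bears the silicon Si1 with its three methyl groups, a cyanomethyl group and one hydrogen. Its neighbour C7 is the carbonyl carbon, double-bonded to O8 and carrying a methyl group. Si1 and O8 are separated by C6 and C7, so the silyl group has to cross those two carbons to reach the oxygen.

The reaction as drawn is `C[C:7](=[O:8])[C@@H:6](CC#N)[Si:1](C)(C)C>>C/[C:7]([O:8][Si:1](C)(C)C)=[CH:6]/CC#N`. Which bonds must change? Si1-C6 breaks and Si1-O8 forms, C6-C7 rises to a double bond, and C7-O8 drops to a single bond.

Where, then, is there a fork at all? Both paths change the same bonds as drawn, and each goes by the name of the alkene it leaves behind. The Z-alkene path ends in `C/[C:7](=[CH:6]/CC#N)[O:8][Si:1](C)(C)C`, with the cyanomethyl group on the same side of the new double bond as O8. The E-alkene path is drawn from `C[C:7](=[O:8])[C@H:6](CC#N)[Si:1](C)(C)C`, the mirror image of the first drawing, though either enantiomer can take either path. It ends in `C/[C:7](=[CH:6]\CC#N)[O:8][Si:1](C)(C)C`, with the cyanomethyl group on the same side as the methyl group on C7.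

The structures alone allow an argument and no more, and the argument here belongs to a forecaster who saw no numbers. The forecaster reasoned that the mirror-image reactants would start level, so that the comparison would rest on the transition states alone. The forecaster thought that the cyanomethyl group on the E-alkene path would be pressed against the methyl group on C7 while the double bond took shape, and that this would penalize that path. On the Z-alkene path the silyl group was expected to be no large obstacle. The forecaster argued that the nitrogen of the cyano group could lean toward the migrating silicon there, and that this weak contact would lower that barrier somewhat. The forecaster expected that the Z-alkene path would have the lower barrier. The forecaster judged that the margin would be moderate.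

What follows is electronic energy at ωB97M-V/def2-TZVP on geometries from B3LYP-D3(BJ)/def2-SVP in the gas phase wherever nothing else is named, with each barrier counted from the reactant at its lowest located minimum. The blind forecast that the Z-alkene path would have the lower barrier does not hold: the barrier in electronic energy above the reactant at its lowest located minimum at ωB97M-V/def2-TZVP//B3LYP-D3(BJ)/def2-SVP in the gas phase on the E-alkene path, 29.5 kcal/mol, is lower than that on the Z-alkene path, 35.1 kcal/mol. As for the size of the gap, the blind forecast of 2.0 kcal/mol for the gap by which the Z-alkene path would lie below the other, both barriers taken in electronic energy above the reactant at its lowest located minimum at ωB97M-V/def2-TZVP//B3LYP-D3(BJ)/def2-SVP in the gas phase, came out 7.6 kcal/mol too large.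

What the sceptic needs next is the plain comparison of the two paths. The barrier in electronic energy above the reactant at its lowest located minimum at ωB97M-V/def2-TZVP//B3LYP-D3(BJ)/def2-SVP in the gas phase of the E-alkene path lies 5.6 kcal/mol below that of the Z-alkene path, and the E-alkene path is favoured over the Z-alkene path, of the paths computed.

A gap between two barriers names no place of origin. What must be known next is how each saddle point sits on its path, and how the silicon divides itself between carbon and oxygen. Does it let go of one atom while still distant from the other? The bond orders are of Wiberg's kind, in the IAO basis, at B3LYP-D3(BJ)/def2-SVP. On the position of the saddle points, the transition state is central in both paths. Turning to the two bonds at silicon, at the Z-alkene transition state, Si1-C6 and Si1-O8 are about equally far along, and Si1-C6 and Si1-O8 are about equally far along at the E-alkene transition state.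

And the shares of bond-order change, set side by side? The two paths are about the same in the mean share of their change in bond order that the two forming and breaking bonds have made, the share of its change in bond order that Si1-O8 has made, the share of its change in bond order that Si1-C6 has made and the synchronicity, all at the transition state.

What of the two products, measured against the reactant? The reaction energy in electronic energy between the separate, relaxed molecules of the two sides at ωB97M-V/def2-TZVP//B3LYP-D3(BJ)/def2-SVP in the gas phase on the Z-alkene path, -12.3 kcal/mol, is lower than that on the E-alkene path, -9.1 kcal/mol.

The sceptic's last test repeats the barriers at the level used for the geometries. The barrier in electronic energy above the reactant at its lowest located minimum at B3LYP-D3(BJ)/def2-SVP in the gas phase on the Z-alkene path, 38.7 kcal/mol, is higher than that on the E-alkene path, 32.4 kcal/mol.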